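In `CO[c:3]1[cH:8][cH:5]o[cH:7]1` a methoxy group sits on C3, and C3 is the direct neighbour of C7. C5 and C7 are the two ring carbons that flank the ring oxygen, and C8 lies between C3 and C5. In `[O:4]=[CH:9]c1ncco1` the aldehyde carbon C9 is attached to the oxazole ring, at the carbon between its nitrogen and its oxygen. The step as drawn is `CO[c:3]1[cH:8][cH:5]o[cH:7]1.c1coc([CH:9]=[O:4])n1>>CO[C:3]1=[CH:8][C@@H:5]2O[C@H:7]1[O:4][C@H:9]2c1ncco1`. The step drawn here, read from left to right, is a hetero-Diels-Alder reaction of a diene with a heterodienophile. Reading the two sides, C5-C9 and C7-O4 are the new bonds, C8-C3 rises to a double bond, and C9-O4 drops to a single bond. C7 ends up carrying two oxygens.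

The forecaster reasoned that the methoxy group would make the furan ring a better diene toward an electron-poor carbonyl. It reasoned that the oxazole ring would make C9 a better electrophile. Both effects should bring the barrier below that of an unactivated furan with a simple aldehyde. The forecaster expected the lost stabilisation of the furan ring and the new bicyclic framework to offset much of the gain from turning two pi bonds into two new bonds. The acetal carbon C7 and the conjugated enol ether should add some stabilisation to the product. The forecaster concluded that the step would still run downhill in electronic energy.

Unless something else is named, an energy here is an electronic energy at ωB97M-V/def2-TZVP on geometries from B3LYP-D3(BJ)/def2-SVP in the gas phase and a barrier is counted from the separated molecules. The transition state computed for this step is the exo one. The calculation arrives at a barrier of 21.6 kcal/mol at ωB97M-V/def2-TZVP//B3LYP-D3(BJ)/def2-SVP in the gas phase, in electronic energy, above the separated molecules. The blind forecast of 21.0 kcal/mol for the barrier in electronic energy above the separated molecules at ωB97M-V/def2-TZVP//B3LYP-D3(BJ)/def2-SVP in the gas phase turned out 0.6 kcal/mol too low, which counts as a hit.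

One saddle point carries several such figures: on the geometries optimised at B3LYP-D3(BJ)/def2-SVP, the saddle point's and those of the minima on both sides, the barrier in electronic energy above the separated molecules in the gas phase comes to 21.4 kcal/mol at B3LYP-D3(BJ)/def2-SVP, 20.0 kcal/mol at B3LYP-D3(BJ)/6-31G(d), 21.9 kcal/mol at ωB97X-D/def2-SVP, 24.8 kcal/mol at ωB97X-D/def2-TZVP and 21.6 kcal/mol at ωB97M-V/def2-TZVP. Three shifts measure these figures against the level of the geometries. Set against B3LYP-D3(BJ)/def2-SVP, B3LYP-D3(BJ)/6-31G(d)//B3LYP-D3(BJ)/def2-SVP lowers the barrier, counted from the separated molecules, by 1.4 kcal/mol; both barriers are in electronic energy in the gas phase. Next, set against B3LYP-D3(BJ)/def2-SVP, ωB97X-D/def2-SVP//B3LYP-D3(BJ)/def2-SVP moves the barrier, counted from the separated molecules, by 0.5 kcal/mol: the two values count as about the same; both barriers are in electronic energy in the gas phase. Finally, set against B3LYP-D3(BJ)/def2-SVP, ωB97X-D/def2-TZVP//B3LYP-D3(BJ)/def2-SVP raises the barrier, counted from the separated molecules, by 3.4 kcal/mol; both barriers are in electronic energy in the gas phase.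

Solvent enters last. Going from the gas phase to a conductor-like polarizable continuum model of acetonitrile at B3LYP-D3(BJ)/def2-SVP, in electronic energy, moves the barrier, counted from the separated molecules, by 0.2 kcal/mol: the two values count as about the same; going from the gas phase to the SMD (solvation model based on density) continuum model of acetonitrile at B3LYP-D3(BJ)/def2-SVP, in electronic energy, moves the barrier, counted from the separated molecules, by 0.8 kcal/mol: the two values count as about the same. A second solvent comes with the same two models. Going from the gas phase to a conductor-like polarizable continuum model of toluene at B3LYP-D3(BJ)/def2-SVP, in electronic energy, moves the barrier, counted from the separated molecules, by 0.1 kcal/mol: the two values count as about the same; going from the gas phase to the SMD (solvation model based on density) continuum model of toluene at B3LYP-D3(BJ)/def2-SVP, in electronic energy, moves the barrier, counted from the separated molecules, by 0.3 kcal/mol: the two values count as about the same.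

Now to where the step leads. The step comes to a -4.6 kcal/mol reaction energy at ωB97M-V/def2-TZVP//B3LYP-D3(BJ)/def2-SVP in the gas phase, in electronic energy, between the separate, relaxed molecules of the two sides. The blind forecast of -9.0 kcal/mol for the reaction energy in electronic energy between the separate, relaxed molecules of the two sides at ωB97M-V/def2-TZVP//B3LYP-D3(BJ)/def2-SVP in the gas phase turned out 4.4 kcal/mol too low. The calculation also holds a 5.6 kcal/mol reaction energy at ωB97M-V/def2-TZVP//B3LYP-D3(BJ)/def2-SVP in the gas phase, in electronic energy, between the minima at the two ends of the path. It likewise holds a 13.5 kcal/mol reaction energy at B3LYP-D3(BJ)/def2-SVP in the gas phase, in electronic energy, between the minima at the two ends of the path.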